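`C[C:8]#[N+:4][C-:6](C)[C:3](C)=[O:2]>>C[c:8]1[n:4][c:6](C)[c:3](C)[o:2]1`

`C[C:8]#[N+:4][C-:6](C(F)(F)F)[C:3](C)=[O:2]>>C[c:8]1[n:4][c:6](C(F)(F)F)[c:3](C)[o:2]1`

Taken from left to right as drawn, each of the two reactions is a ring closure of a C-acyl nitrile ylide to an oxazole.

A single group separates the two reactions: C6 carries a methyl group in the methyl member and a trifluoromethyl group in the trifluoromethyl member. The left-hand side of each reaction is an open chain. C8, which carries a methyl group, is triply bonded to N4; N4 is joined to C6, and C6 to C3; C3, which also carries a methyl group, is doubly bonded to O2. N4 bears a formal positive charge and C6 a formal negative charge. The right-hand side of each reaction is a five-membered ring, an oxazole, with no formal charges. Its ring atoms run O2, C3, C6, N4, C8 and back to O2. The new bond is C8-O2, which closes the ring. Written with localised bonds, the ring shows three further changes. C6-C3 rises to a double bond. C3-O2 drops to a single bond. The triple bond C8-N4 is lost, and a double bond joins the same two atoms. The varied group stands on C6 on both sides: on one end of C6-C3, and on neither end of C8-O2.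

Structures are not part of the comparison: reactants and products are the gas-phase ones in both media; either member's reaction energy is a difference between the reactant and the product, each at its lowest located minimum: right-hand side less left-hand side; the level B3LYP-D3(BJ)/def2-SVP and electronic energy are common to the four reaction energies; lower means more negative or less positive, and a lower member is named only where the two differ by more than 1.0 kcal/mol.

The methyl member has a reaction energy of -44.0 kcal/mol in the gas phase, the trifluoromethyl member one of -41.0 kcal/mol: the methyl member is lower in reaction energy by 3.0 kcal/mol.

For the reaction energy in a conductor-like polarizable continuum model of acetonitrile the calculation returns -41.6 kcal/mol for the methyl member and -37.9 kcal/mol for the trifluoromethyl member: the methyl member is lower in reaction energy by 3.7 kcal/mol.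

On paper, the trifluoromethyl member's reaction forwards and the methyl member's backwards add up to an exchange, whose energy is the trifluoromethyl member's reaction energy less the methyl member's.

On going from the gas phase to the conductor-like model of acetonitrile the reaction energy of the methyl member shifts by +2.4 kcal/mol, the one of the trifluoromethyl member by +3.1 kcal/mol; the difference between the two changes by 0.7 kcal/mol, from +3.0 kcal/mol to +3.7 kcal/mol.

Within the class (40 counted pairs from 41 reactions), 0.6 kcal/mol is the median size of a difference's change, 1.2 kcal/mol that of a reaction energy's shift; in eight pairs out of ten the change is 0.8 kcal/mol or less; a lower member is named in the gas phase in 29 pairs; in the conductor-like model of acetonitrile that member stays lower in 26, gives way in none, and the call is too close in 3; this pair is one of the pairs counted for the class.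

If a pair is a new one of this class, the difference in the gas phase is kept as the estimate in the conductor-like model of acetonitrile, with 0.8 kcal/mol either way covering eight cases out of ten; the ranking is kept in 26 of 29 ranked pairs; single reaction energies are shifted at least twice as much, 1.2 kcal/mol against 0.6 kcal/mol in the median; the accuracy of the continuum model is not what these counts test.

This pair: a change of 0.7 kcal/mol in the difference, within the 0.8 kcal/mol that covers eight pairs in ten; in the gas phase as in the conductor-like model of acetonitrile, the lower reaction energy belongs to the methyl member.

How often such an estimate holds was counted on some computed cases of the class; for further cases it may hold less often.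

The gas-phase reaction energies are better taken from ωB97M-V/def2-TZVP, which on the same geometries gives -52.3 kcal/mol for the methyl member and -48.1 kcal/mol for the trifluoromethyl member.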